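`[H]/N=[CH:9]/[C:5](N)=[N:1]/[H]`

A: How far does the barrier of this hydrogen shift from C9 to N1 move between the two kinds of calculation, and what do I allow for on a next step of its class?

B: Let us begin with the structures as drawn, `[H]/N=[CH:9]/[C:5](N)=[N:1]/[H]>>N=[C:9]=[C:5](N)[NH2:1]`. Its class: steps of two public data sets, computed anew, in which bonds between the same elements form, break and change their order in the same pattern. One molecule goes in and one comes out, with the same atoms on both sides, and neither side has a ring or a formal charge. The reactant, `[H]/[N:1]=[C:5](N)/[CH:9]=N/[H]`, is an open chain of two carbons bearing three nitrogens. C9 bears H9, an imine group whose nitrogen carries one hydrogen, and a single bond to C5. C5 bears an amino group, that single bond to C9, and a double bond to N1. N1 carries one hydrogen of its own besides that double bond. In the bonded chain, C5 stands between the carbon that gives up H9 and the nitrogen that takes it. H9 is the one hydrogen on carbon in the whole molecule; every other hydrogen stands on nitrogen.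

Four bonds change. C9-H9 breaks. N1-H9 forms. C5-N1 drops to a single bond. C5-C9 rises to a double bond. The imine group on C9, the amino group on C5 and the hydrogen already on N1 stay in place as drawn. In the product, `N=[C:9]=[C:5](N)[NH2:1]`, the two carbons are joined by a new double bond; C9 now bears two double bonds and no hydrogen, and C5 bears two amino groups, one of them N1 with the former H9 on it.

Counted from the minimum at the reactant end of the path: electronic energies, gas phase, geometries from B3LYP-D3(BJ)/def2-SVP throughout. This step's barrier reads 55.9 kcal/mol at B3LYP/def2-SVP and 56.1 kcal/mol at B3LYP-D3(BJ)/def2-SVP, a move by +0.2 kcal/mol. The 90 steps of its class computed alike show 0.0 kcal/mol in the median for that change, eight of ten between -0.3 kcal/mol and +0.2 kcal/mol: this step lies at the upper edge of that span. A small median move, 0.0 kcal/mol: what counts on a next step of this class computed alike is the allowance, 0.3 kcal/mol around the barrier at B3LYP/def2-SVP with the median added: it held in eight of ten or more of these steps. For this step too the sum came within the allowance: 55.9 kcal/mol, 0.2 kcal/mol from its barrier at B3LYP-D3(BJ)/def2-SVP; with nothing added the two barriers lie 0.2 kcal/mol apart; this step is one of the 90 steps counted.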